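How high is the barrier that this cyclohexane ring must cross when it begins to move? The case is this compound: `o1c2[c:1](c(O)cc(c2c(=O)cc1-c1c(cccc1)Cl)O)[C@@H:3]1[C@@H:4]([OH:2])[CH2:6][CH2:5][CH2:7][CH2:9]1`. A chromone core bears a chlorophenyl group and a pair of hydroxyl groups, and its aromatic carbon C1 is bonded to C3 of a cyclohexane ring. The neighbouring ring atom C4 carries the hydroxyl O2-H2. The moving part is the ring itself, C3, C9, C7, C5, C6 and C4. What happens here is a cyclohexane ring moving out of its chair. The substituents sit on C3 and C4, and C5, C6, C7 and C9 are methylene carbons. The origin of the geometries and energies is OrbMol v2, which is a neural network potential.

The forecaster began from bare cyclohexane as a baseline and took the start for the comfortable arrangement, with the large aryl group on C3 and the hydroxyl on C4 both equatorial and trans to each other. The forecaster reasoned that the oxygens flanking C1 held the aryl group roughly perpendicular to the mean plane of the ring, leaving O2 near enough for H2 to donate a hydrogen bond to an oxygen or to the aromatic face, a contact that stabilised the start. In the twist-boat, the forecaster noted, a trans pair could stay pseudo-diequatorial, yet the dihedral between C1 and O2 would change, stretching the hydrogen bond and bringing flagpole-like contacts near C3. That led the forecaster to place the end form a little above the parent value. The top of the barrier was pictured as half-chair-like, with the ring flattening mainly around C5, C7 and C9, away from the costly eclipsing of the bulky bond at C3 and C4. That choice, the forecaster concluded, kept the penalty small and the barrier only modestly above the parent value.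

The chair is the one in which C1 on C3 is equatorial and O2 on C4 is equatorial. From the chair the ring passes to a twist-boat. The scale is gas-phase electronic energy, from the starting minimum. Between these forms stands a saddle point 10.4 kcal/mol above the start. One initial conformer underlies the barrier. For the barrier the forecast stood at 11.8 kcal/mol, 1.4 kcal/mol too high. Counted from the start, the final form is 4.0 kcal/mol higher. The forecast of 6.5 kcal/mol for end minus start was 2.5 kcal/mol too high. The surface also holds a return barrier of 6.4 kcal/mol. The ring's puckering amplitude moves from 0.59 Å through 0.61 Å at the top of the barrier to 0.80 Å. The potential approximates ωB97M-V/def2-TZVPD. A turn about C4-O2 comes with the motion. This is the first leg of a ring inversion; the way on to the other chair was not computed.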